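`C[C:9]#[N+:2][O-:5].COB(OC)[C:4]#[CH:7]>>COB(OC)[c:4]1[o:5][n:2][c:9](C)[cH:7]1`

`Br[C:9]#[N+:2][O-:5].COB(OC)[C:4]#[CH:7]>>COB(OC)[c:4]1[o:5][n:2][c:9](Br)[cH:7]1`

One class holds both reactions shown: taken from left to right as drawn, either one is a 1,3-dipolar cycloaddition of a nitrile oxide to an alkyne.

The methyl member has a methyl group on C9 where the bromo member has a bromo group; that is the single change between the two. On the left-hand side of each reaction stand two separate molecules. One is the nitrile oxide, a chain of C9, N2 and O5 with a triple bond C9-N2, a positive formal charge on N2 and a negative one on O5. The other, identical in both members, is an alkyne: C7 carries a hydrogen, and C4 carries a boron atom with two methoxy groups. On the right-hand side stands one molecule with a five-membered ring, made up of C4, O5, N2, C9 and C7 in that order. Two bonds are new there: C9-C7 and O5-C4. As drawn, the triple bond C9-N2 becomes a double bond, the triple bond C7-C4 becomes a double bond too, and the formal charges on N2 and O5 are gone. The changed group sits directly on C9, one of the atoms whose bonds change, on both sides: at the end of the chain on the left, and on the ring carbon between N2 and C7 on the right.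

Lower means more negative or less positive, and a lower member is named only where the two differ by more than 1.0 kcal/mol; the four reaction energies are electronic energies, computed for the gas phase; for both members the reaction energy is taken between the separate, relaxed molecules of the two sides, right-hand side less left-hand side; the four numbers rest on the structures optimised at B3LYP-D3(BJ)/def2-SVP.

Taken at B3LYP-D3(BJ)/def2-SVP, the reaction energy is -78.1 kcal/mol in the methyl member's case and -85.6 kcal/mol in the bromo member's; the two differ by 7.5 kcal/mol, with the bromo member the lower.

At ωB97M-V/def2-TZVP, -80.1 kcal/mol is computed as the reaction energy of the methyl member, -88.6 kcal/mol as that of the bromo member, so that the bromo member lies 8.5 kcal/mol lower.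

On paper, the bromo member's reaction forwards and the methyl member's backwards add up to an exchange, whose energy is the bromo member's reaction energy less the methyl member's.

From B3LYP-D3(BJ)/def2-SVP to ωB97M-V/def2-TZVP, -2.0 kcal/mol is the shift of the methyl member's reaction energy and -3.0 kcal/mol that of the bromo member's; the difference between the two changes by 1.0 kcal/mol, from -7.5 kcal/mol to -8.5 kcal/mol.

In this class, where 245 pairs of 172 reactions are counted, 0.5 kcal/mol is the median size of a difference's change, 3.2 kcal/mol that of a reaction energy's shift; in eight pairs out of ten the change is 1.1 kcal/mol or less; a lower member is named at B3LYP-D3(BJ)/def2-SVP in 156 pairs; at ωB97M-V/def2-TZVP that member stays lower in 135, gives way in none, and the call is too close in 21; this pair was itself counted for the class.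

If a further pair from the class is to be judged, the difference at B3LYP-D3(BJ)/def2-SVP is kept as the estimate at ωB97M-V/def2-TZVP, with 1.1 kcal/mol either way covering eight cases out of ten; of the 156 ranked pairs the ranking survives in 135; single reaction energies are shifted at least twice as much, 3.2 kcal/mol against 0.5 kcal/mol in the median; the accuracy of either level is not what these counts test.

This pair's own difference changes by 1.0 kcal/mol between the two settings, within the rule's 1.1 kcal/mol; and the bromo member keeps the lower reaction energy from B3LYP-D3(BJ)/def2-SVP to ωB97M-V/def2-TZVP.

How often such an estimate holds was counted on some computed cases of the class; for further cases it may hold less often.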